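Let me work this through. I start at the reactant end of the path, with the reaction as drawn: `Clc1ccc([N:3]=[N+:7]=[N-:9])cc1.c1csc([C:4]#[CH:1])c1>>Clc1ccc(-[n:3]2[n:7][n:9][cH:1][c:4]2-c2cccs2)cc1`. I read the azide. It is three nitrogens in a row: N3, N7, N9. N3 is bonded to the benzene ring that carries the chlorine. N7 is the central nitrogen and holds the formal plus charge. N9 is the terminal nitrogen and holds the formal minus charge. Now the alkyne. C4 carries the sulfur-containing ring. C1 carries the hydrogen. C4 and C1 are joined by a triple bond.

I read the labels across the arrow. The labels fix which end goes where: N3 to C4, N9 to C1. So two bonds form, N3-C4 and N9-C1. The product holds a new five-membered ring of three nitrogens and two carbons. I walk round it: N3, N7, N9, C1, C4 and back to N3. The chlorinated benzene ring stays on N3, and the sulfur-containing ring stays on C4. That gives me the bonds to watch.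

The step drawn here, read from left to right, is a 1,3-dipolar cycloaddition of an azide to an alkyne.

What stays open is the energy and the timing. I fix my terms now: unless the sentence names something else, read every energy as electronic energy at B3LYP-D3(BJ)/def2-SVP in the gas phase and every barrier as measured from the complex of the two partners. Bond orders are Wiberg bond orders in the IAO basis and charges are IAO charges.

Where on the path does the transition state lie? The transition state is reached at 26% of the stretch of the path in which the bonds change. And how far have the two forming bonds come there? The two forming bonds have made 22% of their change in bond order at the transition state, on average: by that measure (under 40% early, over 60% late) it is early; where it lies on the way, in per cent of the stretch, is another measure.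

I take N9 and C1 as one pair of atoms to watch, and N3 and C4 as the other. 25% into the stretch of the path in which the bonds change, the electronic energy at B3LYP-D3(BJ)/def2-SVP in the gas phase stands at 21.3 kcal/mol above the complex of the two partners; N3-C4 is 2.36 Å long (bond order 0.19), N9-C1 is 2.06 Å long (0.35). The climb comes out as a 21.3 kcal/mol barrier in electronic energy above the complex of the two partners at B3LYP-D3(BJ)/def2-SVP in the gas phase. Beside it stands a 26.1 kcal/mol barrier in electronic energy above the complex of the two partners at ωB97M-V/def2-TZVP//B3LYP-D3(BJ)/def2-SVP in the gas phase.

Do N9-C1 and N3-C4 change together or one after the other? Along the path N3-C4 lags behind N9-C1. I pin that down for N9-C1, then for N3-C4. N9-C1 reaches half of its change at 43% of the stretch of the path in which the bonds change, and N3-C4 reaches half of its change at 64% of that stretch. The path has a single stage.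

I go on to the same two pairs once more, N3 with C4 and N9 with C1. 97% into the stretch of the path in which the bonds change, the electronic energy at B3LYP-D3(BJ)/def2-SVP in the gas phase stands at 43.8 kcal/mol below the complex of the two partners; N3-C4 is 1.50 Å long (bond order 1.10), N9-C1 is 1.38 Å long (1.30). The point at 97% of that stretch is not the path's end: its energy stands 16.1 kcal/mol above the minimum at the product end of the path. The calculation gives a -59.9 kcal/mol reaction energy in electronic energy between the minima at the two ends of the path at B3LYP-D3(BJ)/def2-SVP in the gas phase.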